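`CC(C)C[CH2:4][S:8][S@:7](C)=[O:3]`

Which bonds have to be made and broken here, among H4, O3, C4, S7 and S8? Start from the reaction as drawn: `CC(C)C[CH2:4][S:8][S@:7](C)=[O:3]>>CC(C)C[CH:4]=[S:8].C[S:7][OH:3]`. The step drawn here, read from left to right, is a syn elimination of a thiosulfinate over five centres, giving a thiocarbonyl compound and a sulfenic acid. Take the left side: one molecule, `CC(C)C[CH2:4][S:8][S@:7](C)=[O:3]`, in which S8 links C4 to S7, and O3 stands on S7 by a double bond. What is new on the right? One bond, H4-O3. And what is gone? Two bonds, H4-C4 and S8-S7. C4-S8 rises to a double bond, and S7-O3 drops to a single bond. At the transition state, C4, S8, S7, O3 and H4 form a ring of five atoms. On the right you find two molecules: the thiocarbonyl compound `CC(C)C[CH:4]=[S:8]` holds C4 and S8, and the sulfenic acid `C[S:7][OH:3]` holds S7, O3 and H4. What sits at the reacting atoms? An isobutyl group stands on C4, and a methyl group on S7. S7 is drawn as a stereocentre on the left; on the right it bears no such mark. The class is one in which one molecule becomes two; the level is B3LYP-D3(BJ)/def2-SVP in the gas phase, for geometries and harmonic frequencies too; each reaction energy is the difference between the separate, relaxed molecules of the two sides: what the product side has, less what the reactant side has. In electronic energy the reaction energy is 17.2 kcal/mol, with zero-point energy 14.5 kcal/mol: this step's correction comes to -2.7 kcal/mol. Zero-point energy is what vibrations hold even at absolute zero; where one molecule splits, some of its vibrations turn into translation and rotation of the two parts, which takes from the product side's zero-point energy. Over 8,144 computed steps of every class in which one molecule becomes two (up to 24 non-hydrogen atoms), -3.8 kcal/mol is the median correction, and from -5.0 kcal/mol to -2.4 kcal/mol lie four in five; for any such step of a class not counted here: take 3.8 kcal/mol off its electronic reaction energy; margin 1.4 kcal/mol. -2.5 kcal/mol is the median correction of 83 counted steps of this one class; four in five of them lie from -2.8 kcal/mol to -2.0 kcal/mol; this step's own correction lies inside that range. The finer rule puts the reaction energy with zero-point energy of a further step of the class at its electronic reaction energy less 2.5 kcal/mol, margin 0.5 kcal/mol, that range's farthest reach from its median; the two margins come from how far the corrections scatter; the error of the level itself is in neither. Worked on this step, the rule by the count of molecules gives 13.4 kcal/mol; computed: 14.5 kcal/mol; 1.1 kcal/mol apart, inside the count's margin of 1.4 kcal/mol. With the class's median instead, 17.2 kcal/mol less 2.5 kcal/mol makes 14.7 kcal/mol, 0.2 kcal/mol away from the computed 14.5 kcal/mol, inside the class's margin of 0.5 kcal/mol; here the class's rule comes nearer.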